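Start with the drawing, and look at what sits on the reacting atoms. In `CO[C:2](C)=[C:6]=O` you see C2 carrying a methoxy group and a methyl group. C2 is double-bonded to C6, and C6 is double-bonded to an oxygen. In `C[CH:4]=[O:8]` you see C4 carrying a methyl group and a hydrogen, and C4 is double-bonded to O8.

What has to happen on the way to `CO[C@@:2]1(C)[C:6](=O)[O:8][C@@H:4]1C`? C2-C4 forms and C6-O8 forms, while C2-C6 drops to a single bond and C4-O8 drops to a single bond. The product holds a ring of four atoms.

What would you expect from these structures alone? The forecaster reasoned that O8 would be the nucleophilic end of the carbonyl and that C6 would be the electrophilic site. So O8 should reach C6 ahead of the other contact. The methoxy group should then help C2 attack C4 in a ring closure that would trail behind. The forecaster concluded that the path would pass one transition state and run in two stages, since C6-O8 would be essentially complete before C2-C4 began to shorten. The forecaster judged that the transition state would be central, with the leading bond around its midpoint. The forecaster reasoned that the methoxy group would help a polar transition state and that the unactivated aldehyde would give no such help. It guessed a barrier from that balance.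

Now walk the path from the reactant end, and keep two conventions in mind. Unless something else is named, an energy here is an electronic energy at B3LYP-D3(BJ)/def2-SVP in the gas phase, and a barrier is counted from the complex of the two partners. The bond orders are of Wiberg's kind, in the IAO basis.

What do you look at near the reactant end? You look at the two contacts between the partners. 1% into the stretch of the path in which the bonds change, the electronic energy at B3LYP-D3(BJ)/def2-SVP in the gas phase stands at 10.9 kcal/mol above the complex of the two partners; C2-C4 is 2.85 Å long (bond order 0.03), C6-O8 is 2.28 Å long (0.09).

Where does the transition state lie? The transition state lies at 23% of the stretch of the path in which the bonds change. The blind forecast that the transition state would be central does not hold: judged by how far the bond changes have come, the transition state is early.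

How high is the climb to that point? The calculation puts the summit at a barrier of 17.1 kcal/mol in electronic energy above the complex of the two partners at B3LYP-D3(BJ)/def2-SVP in the gas phase. Next to it stands a barrier of 20.4 kcal/mol in electronic energy above the complex of the two partners at ωB97M-V/def2-TZVP//B3LYP-D3(BJ)/def2-SVP in the gas phase. The blind forecast of 22.0 kcal/mol for the barrier in electronic energy above the complex of the two partners at B3LYP-D3(BJ)/def2-SVP in the gas phase came out 4.9 kcal/mol too high.

Now turn to the two new bonds, and ask how they change along the path. On the shape of the path, the blind forecast that the path would run in two stages does not hold: along the path the bonds change in one stage. Where does each new bond pass the midpoint of its change? C2-C4 reaches half of its change at 46% of the stretch of the path in which the bonds change. C6-O8 reaches half of its change at 28% of that stretch. The blind forecast that C6-O8 would change before C2-C4 along the path has the numbers leaning its way: they put C6-O8 ahead, though not by enough on every measure for a firm call.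

One place remains for you to look at, the product end of the path, where the ring stands. 98% into the stretch of the path in which the bonds change, the electronic energy at B3LYP-D3(BJ)/def2-SVP in the gas phase stands at 22.6 kcal/mol below the complex of the two partners; C2-C4 is 1.63 Å long (bond order 0.87), C6-O8 is 1.37 Å long (1.01).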